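`C[C:4]([CH:3]=[CH2:1])=[CH2:9].O=C1OC[CH:6]=[CH:2]1`

Draw the two dienes next to each other and one difference stands out: the group on C4, a methyl group in `[CH2:1]=[CH:3][C:4](=[CH2:9])C` and a methoxy group in `[CH2:1]=[CH:3][C:4](=[CH2:9])OC`. Both meet the same unsaturated lactone, `O=C1[CH:2]=[CH:6]CO1`. C4 forms no new bond. It sits inside the diene, joined to C3 and to the methylene end C9, so the group stands next to a reacting atom. C1, the other methylene end, is joined to C3. In the lactone, C2 is the ring carbon next to the carbonyl, and C6 is the other carbon of the double bond. C1-C6 and C9-C2 form and close a new six-membered ring. C3-C4 rises to a double bond, while C1-C3, C4-C9 and C6-C2 each drop to a single bond. The approach is exo in both members.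

What would the swap of groups do, judged from the structures alone? The forecaster reasoned that the methoxy group would donate through its oxygen lone pair much more strongly than the methyl group. It reasoned that this would narrow the gap between the frontier orbitals of diene and lactone. The forecaster judged that joining C9 to C2 would be the mismatched pairing and would blunt that benefit without erasing it. The forecaster expected the methoxy member to have the lower barrier and guessed a figure for the gap between the two.

Unless something else is named, an energy here is an electronic energy at ωB97M-V/def2-TZVP on geometries from B3LYP-D3(BJ)/def2-SVP in the gas phase, and a barrier is counted from the separated molecules. The blind forecast that the methoxy member would have the lower barrier does not hold: the barrier in electronic energy above the separated molecules at ωB97M-V/def2-TZVP//B3LYP-D3(BJ)/def2-SVP in the gas phase for the methyl member, 21.6 kcal/mol, is lower than that for the methoxy member, 23.0 kcal/mol. On the margin, the blind forecast of 1.5 kcal/mol for the gap by which the methoxy member would lie below the other, both barriers taken in electronic energy above the separated molecules at ωB97M-V/def2-TZVP//B3LYP-D3(BJ)/def2-SVP in the gas phase, came out 2.9 kcal/mol too large. From one diene to the other, the barrier in electronic energy above the separated molecules at ωB97M-V/def2-TZVP//B3LYP-D3(BJ)/def2-SVP in the gas phase of the methoxy member lies 1.4 kcal/mol above that of the methyl member.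

Next comes the transition state of each member, taken bond by bond. The changed group stands one atom from C9. The bond to ask about next is C9-C2, and its partner is C1-C6. In the optimised structures, C1-C6 at the transition state of the methyl member, 2.19 Å, is shorter than C9-C2, 2.31 Å, and C1-C6 at the transition state of the methoxy member, 2.17 Å, is shorter than C9-C2, 2.29 Å.

Beyond the distances, there is the question of how far the bonds have come and how evenly they change. Bond orders are Wiberg bond orders in the IAO basis, at B3LYP-D3(BJ)/def2-SVP. The two members are about the same in the C1-C6 distance, the C9-C2 distance, the mean share of their change in bond order that the two forming bonds have made and the synchronicity, all at the transition state. As for the point on the path, the transition state is early in both members.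

The next question is where the step ends. Here the reaction energy in electronic energy between the separate, relaxed molecules of the two sides at ωB97M-V/def2-TZVP//B3LYP-D3(BJ)/def2-SVP in the gas phase for the methyl member, -44.3 kcal/mol, and that for the methoxy member, -43.9 kcal/mol, are about the same.

A second pair of barriers comes from the calculation as well. The methyl member has a barrier for the methyl member of 15.0 kcal/mol in electronic energy above the separated molecules at B3LYP-D3(BJ)/def2-SVP in the gas phase. The methoxy member has a barrier for the methoxy member of 16.0 kcal/mol in electronic energy above the separated molecules at B3LYP-D3(BJ)/def2-SVP in the gas phase.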